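Let us begin with the bonds. The nitrile ylide `c1ccc([C:8]#[N+:3][CH2-:5])cc1` has two carbon ends, C8 and C5, on either side of N3. C8 bears the phenyl group, and C5 is the methylene end with the formal negative charge. The alkyne `FC(F)(F)[C:2]#[CH:7]` also has two carbon ends: C2 bears the trifluoromethyl group, and C7 bears a hydrogen. Each end of the ylide has to bond to one end of the alkyne, and a five-membered ring closes.

There are two ways to pair them. On the substituted carbon at substituted carbon path, C8-C2 forms and C5-C7 forms, and we draw `FC(F)(F)[C:2]1=[CH:7][CH2:5][N:3]=[C:8]1c1ccccc1`, with the phenyl and trifluoromethyl groups on neighbouring ring carbons. On the substituted carbon at unsubstituted carbon path, C8-C7 forms and C5-C2 forms, and we draw `FC(F)(F)C1=CC(c2ccccc2)=NC1`, where the trifluoromethyl carbon is joined to the methylene carbon.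

We write three questions on the board. How long are the new bonds at each saddle point? How far have they come? How high is each barrier from the common starting point?

We take the substituted carbon at substituted carbon path to its saddle point; the optimised structure has C8-C2 at 2.51 Å and C5-C7 at 2.52 Å at the transition state of the substituted carbon at substituted carbon path. For what comes next we need a convention: by bond order is meant the Wiberg bond order in the IAO basis, at B3LYP-D3(BJ)/def2-SVP. On that measure, C8-C2 stands at 15% of its change in bond order at the transition state of the substituted carbon at substituted carbon path, and C5-C7 stands at 16% of its change in bond order. Asked of the pair, at the transition state of the substituted carbon at substituted carbon path, C5-C7 and C8-C2 are about equally far along.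

Now we turn the alkyne round and look at the other pairing. There, C5-C2 at the transition state of the substituted carbon at unsubstituted carbon path, 2.56 Å, is longer than C8-C7, 2.51 Å. As for progress, C8-C7 stands at 16% of its change in bond order at the transition state of the substituted carbon at unsubstituted carbon path, and C5-C2 stands at 15% of its change in bond order. For this pair, C8-C7 and C5-C2 are about equally far along at the transition state of the substituted carbon at unsubstituted carbon path. Where along the way do the two saddle points sit? In the calculation, the transition state is early in both paths.

Now we need energies, and a word on how we count them: the level is ωB97M-V/def2-TZVP//B3LYP-D3(BJ)/def2-SVP in the gas phase and the energies are given in electronic energy, unless something else is named; a barrier is counted from the separated molecules. With the two pairings side by side, the barrier in electronic energy above the separated molecules at ωB97M-V/def2-TZVP//B3LYP-D3(BJ)/def2-SVP in the gas phase on the substituted carbon at unsubstituted carbon path, 1.5 kcal/mol, and that on the substituted carbon at substituted carbon path, 1.0 kcal/mol, are about the same. As a gap, the barrier in electronic energy above the separated molecules at ωB97M-V/def2-TZVP//B3LYP-D3(BJ)/def2-SVP in the gas phase of the substituted carbon at substituted carbon path and that of the substituted carbon at unsubstituted carbon path lie 0.5 kcal/mol apart, which counts as about the same.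

What does the level of the geometries itself say for the same two saddle points? There, the barrier in electronic energy above the separated molecules at B3LYP-D3(BJ)/def2-SVP in the gas phase on the substituted carbon at unsubstituted carbon path, -1.5 kcal/mol, is higher than that on the substituted carbon at substituted carbon path, -2.6 kcal/mol.

We still have the two rings to compare. For them, the reaction energy in electronic energy between the separate, relaxed molecules of the two sides at ωB97M-V/def2-TZVP//B3LYP-D3(BJ)/def2-SVP in the gas phase on the substituted carbon at unsubstituted carbon path, -103.6 kcal/mol, is lower than that on the substituted carbon at substituted carbon path, -101.5 kcal/mol.

That leaves the verdict on the fork, and we write it at the bottom of the board: the substituted carbon at substituted carbon path and the substituted carbon at unsubstituted carbon path lie too close to name a winner.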